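`CN(C)[c:2]1o[cH:6][c:3](C)[n:8]1`

Let us start from what is drawn. Both reactants are five-membered rings holding one oxygen and one nitrogen, with a methyl group on C3 and a hydrogen on C6. The dimethylamino member is `Cc1coc(N(C)C)n1`, the amino member is `Cc1coc(N)n1`, and the whole step, written with labels for the dimethylamino case, is `CN(C)[c:2]1o[cH:6][c:3](C)[n:8]1>>CN(C)[C:2]12O[CH:6]1[C:3](C)=[N:8]2`. The one thing we change is the group on C2, and C2 is itself a reacting atom: the bond C2-C6 forms across the ring, and a three-membered ring of C2, the oxygen and C6 appears in the product. After the step C2 carries four single bonds: to the oxygen, to N8, to C6 and to the exocyclic nitrogen. The varied group therefore sits directly on an atom that gains a bond.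

What would one say from the structures alone? The forecaster reasoned that the lone pair on the exocyclic nitrogen is conjugated with the ring through C2 in the reactant. It reasoned that the dimethylamino group is the stronger donor and should stabilise the flat reactant more. The forecaster expected this stabilisation to be given up as C2 becomes saturated, so that the stronger donor would have more to give up. It thought that the two methyl groups would add a further cost around the saturated C2. It also thought that any positive character at C2 would be helped by the stronger donor, which should moderate the difference. The forecaster expected the amino member to have the lower barrier by a small gap.

Before any energy goes on the board, our convention: what follows is electronic energy at ωB97M-V/def2-TZVP on geometries from B3LYP-D3(BJ)/def2-SVP in the gas phase wherever nothing else is named, with each barrier counted from the minimum at the reactant end of the path. On the order of the two members, the blind forecast that the amino member would have the lower barrier does not hold: the barrier in electronic energy above the minimum at the reactant end of the path at ωB97M-V/def2-TZVP//B3LYP-D3(BJ)/def2-SVP in the gas phase for the amino member, 82.0 kcal/mol, is higher than that for the dimethylamino member, 78.8 kcal/mol. Written as one difference, the barrier in electronic energy above the minimum at the reactant end of the path at ωB97M-V/def2-TZVP//B3LYP-D3(BJ)/def2-SVP in the gas phase of the dimethylamino member lies 3.2 kcal/mol below that of the amino member. As for its size, the blind forecast of 1.5 kcal/mol for the gap by which the amino member would lie below the other, both barriers taken in electronic energy above the minimum at the reactant end of the path at ωB97M-V/def2-TZVP//B3LYP-D3(BJ)/def2-SVP in the gas phase, came out 4.7 kcal/mol too large.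

Now we look at each transition state, beginning with the bond at the substituted carbon. For that we note that bond orders are Wiberg bond orders in the IAO basis, at B3LYP-D3(BJ)/def2-SVP. For the new bond, the share of its change in bond order that C2-C6 has made at the transition state of the amino member, 48%, and that at the transition state of the dimethylamino member, 50%, are about the same. Along the path, the transition state is central in both members. Where does the step end? In the calculation, the reaction energy in electronic energy between the minima at the two ends of the path at ωB97M-V/def2-TZVP//B3LYP-D3(BJ)/def2-SVP in the gas phase for the amino member, 69.7 kcal/mol, and that for the dimethylamino member, 68.9 kcal/mol, are about the same.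

We close with the geometry's own level, one member at a time. The dimethylamino member has a barrier of 83.4 kcal/mol in electronic energy above the minimum at the reactant end of the path at B3LYP-D3(BJ)/def2-SVP in the gas phase for the dimethylamino member. The amino member has a barrier of 86.2 kcal/mol in electronic energy above the minimum at the reactant end of the path at B3LYP-D3(BJ)/def2-SVP in the gas phase for the amino member.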